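`FC(F)(F)[CH2:5]/[CH:8]=[CH:1]\[CH:2]=[CH:10]/[CH:7]=[CH2:6]>>FC(F)(F)/[CH:5]=[CH:8]/[CH:1]=[CH:2]\[CH:10]=[CH:7]/[CH3:6]`

`Fc1ccc([CH2:5]/[CH:8]=[CH:1]\[CH:2]=[CH:10]/[CH:7]=[CH2:6])cc1>>Fc1ccc(/[CH:5]=[CH:8]/[CH:1]=[CH:2]\[CH:10]=[CH:7]/[CH3:6])cc1`

Each of the two reactions drawn here, read from left to right, is a [1,7]-sigmatropic hydrogen shift.

The single change between the two structures is the group on C5: a trifluoromethyl group in the trifluoromethyl member, a 4-fluorophenyl group in the 4-fluorophenyl member. Each reactant is an open chain of seven carbons, read in the order C5, C8, C1, C2, C10, C7, C6. C5 is a saturated carbon carrying the group, the hydrogen H5 and one further hydrogen. From C8 onward the chain holds three double bonds, C8-C1, C2-C10 and C7-C6, with single bonds between them, and C6 is a methylene end. In both members the bond H5-C5 breaks and the bond H5-C6 forms. Along the chain, C5-C8 rises to a double bond, C8-C1 drops to a single bond, C1-C2 rises to a double bond, C2-C10 drops to a single bond, C10-C7 rises to a double bond, and C7-C6 drops to a single bond. The changed group sits on C5, an atom that loses a bond, the one to H5. Each product has three double bonds, C5-C8, C1-C2 and C10-C7; the group stands on a doubly bonded carbon at one end of the chain, and C6 is a methyl group at the other.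

The energies at both levels rest on the geometries optimised at B3LYP-D3(BJ)/def2-SVP; either member's barrier starts from the reactant at its lowest located minimum; the kind of energy and the medium stay the same throughout: electronic energy, in the gas phase; a gap is called only where it is larger than 1.0 kcal/mol.

The trifluoromethyl member comes to a barrier of 24.0 kcal/mol at B3LYP/def2-SVP, the 4-fluorophenyl member to one of 20.8 kcal/mol: the two lie 3.2 kcal/mol apart, and the 4-fluorophenyl member has the lower barrier.

At B3LYP-D3(BJ)/def2-SVP one finds a barrier of 21.2 kcal/mol for the trifluoromethyl member and of 18.2 kcal/mol for the 4-fluorophenyl member; the gap is 3.0 kcal/mol, and the lower barrier is the 4-fluorophenyl member's.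

The barriers move by -2.8 kcal/mol for the trifluoromethyl member and by -2.6 kcal/mol for the 4-fluorophenyl member between B3LYP/def2-SVP and B3LYP-D3(BJ)/def2-SVP; taken as the 4-fluorophenyl member's barrier less the trifluoromethyl member's, the gap is -3.2 kcal/mol at B3LYP/def2-SVP and -3.0 kcal/mol at B3LYP-D3(BJ)/def2-SVP, a move of 0.2 kcal/mol.

Among 164 counted pairs that 66 reactions of the class form, a single barrier moves by a median of 2.3 kcal/mol, the gap of a pair by a median of 0.3 kcal/mol, signs left aside; eight of ten gaps stay within 0.5 kcal/mol; among the 94 pairs with a called gap at B3LYP/def2-SVP the order is the same at B3LYP-D3(BJ)/def2-SVP for 88, the other way round for 1 and too close to call for 5; this pair is one of those counted.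

When a further pair of the class is taken up, the gap at B3LYP-D3(BJ)/def2-SVP is usually found within 0.5 kcal/mol of the gap at B3LYP/def2-SVP; against a gap's 0.3 kcal/mol, a barrier's own median move is 2.3 kcal/mol: twice as much or more; how true either level is lies outside these numbers.

This pair's gap moves by 0.2 kcal/mol, within the allowance of 0.5 kcal/mol; the 4-fluorophenyl member has the lower barrier at B3LYP/def2-SVP and at B3LYP-D3(BJ)/def2-SVP alike: the order holds.

How often such an estimate holds was counted on some computed cases of the class; for further cases it may hold less often.

With the geometries unchanged, a better level, ωB97M-V/def2-TZVP, gives barriers of 28.1 kcal/mol for the trifluoromethyl member and 25.2 kcal/mol for the 4-fluorophenyl member.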